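`[C@@H]1([C:1]([N:3]([C:6](=[O:7])[N:4]2[CH2:2]CN(C(=O)c3c(C)onc3-c3ccccc3)C[CH2:5]2)[C@@H]1C(O)=O)=O)CC1CCNCC1`

The part that moves on our board is the bond C6-N4, joining the carbonyl carbon C6, which bears O7, to N4, a ring nitrogen of the piperazine. Here is the whole molecule: `[C@@H]1([C:1]([N:3]([C:6](=[O:7])[N:4]2[CH2:2]CN(C(=O)c3c(C)onc3-c3ccccc3)C[CH2:5]2)[C@@H]1C(O)=O)=O)CC1CCNCC1`

The step is a rotation around the bond from carbon to nitrogen in a urea. C6 also carries N3, the nitrogen of a four-membered lactam whose ring carbonyl carbon is C1, and the carbon beside N3 in that ring bears a carboxylic acid. C2 and C5 are the piperazine methylene carbons on N4, and the far nitrogen of the piperazine carries an acyl group from a methyl phenyl isoxazole. A neural network potential named OrbMol v2 yielded energies and geometries. We hold those results back for a moment and start with a forecast. The forecaster saw a note on the starting form, the drawing and the kind of step, and no number.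

The forecaster began with N3, which sits in a strained four-membered lactam with the ring carbonyl C1 pulling on its lone pair, and judged that this nitrogen donated only weakly to C6. It reasoned that the carbonyl therefore behaved more like a carbamoyl group on an imide-type nitrogen, leaving N4 as the main donor with a stronger partial double bond than in an ordinary tetrasubstituted urea, and it placed the barrier towards that of a simple amide or carbamate. It then took two things off: the gas phase offered no stabilisation of the polar ground form, and crowding between C2, C5 and the lactam substituents, above all the carboxylic acid beside N3, pushed the start up, though the small ring tied those groups back. At the saddle it pictured N4 pyramidalising, its lone pair leaving conjugation and turning away from O7, while C6 leaned on N3 and O7, which tightened a little. It read start and end as mirror-like swaps of C2 and C5, close in energy apart from small differences from the chiral lactam and any hydrogen bond from the acid to O7. It then committed to a single figure for the barrier and to a stretched axis at the saddle.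

Now we turn to the calculation. Barriers start from the starting form, as gas-phase electronic energy. We read a climb of 6.9 kcal/mol to the saddle point. The path was followed from one initial conformer. On the barrier the forecaster offered 13.5 kcal/mol, which is 6.6 kcal/mol too high. End minus start is 0.2 kcal/mol, too little to call one the lower.

Which way does the bond turn? In the form it leaves C2 stands on the side of O7, and in the form it reaches C5 does. The dihedral angle O7-C6-N4-C5 passes from about 135° through 60° at the transition state to about 10°. At the transition state the torsion O7-C6-N4-C2 comes to -67°; it is about -5° in the form it leaves and about -160° in the form it reaches. At the saddle point C2 and C5 straddle the carbonyl plane and lean toward O7.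

How far does the axis stretch on the way up? C6-N4 measures 1.43 Å in the transition state, against 1.38 Å in the form it leaves and 1.36 Å in the form it reaches. On the axis at the saddle point the forecaster offered 1.45 Å, which is 0.02 Å too long.

What does N4 do meanwhile? The angle sum at N4 is 349° in the form it leaves, about 335° at the saddle point and 359° in the form it reaches.

And what happens on the other side of C6? C6-N3 is 1.41 Å in the form it leaves, 1.38 Å in the transition state and 1.43 Å in the form it reaches. The departure from flat about C6-N3 is about 5° in the form it leaves, about 10° at the transition state and about 15° in the form it reaches. C6-O7 moves from 1.21 Å through 1.20 Å in the transition state to 1.21 Å.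

We mark the edge of this map on the board. Only one of the two paths over the top was computed. One last line goes beside the energies. OrbMol v2 approximates ωB97M-V with def2-TZVPD.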